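Note to self, one step, as drawn: `CCC/[C:6](C)=[S+:2]/[O-:8].C[C:3]#[C:4]C=O>>CCC[C@@:6]1(C)[S:2][O:8][C:3](C)=[C:4]1C=O`.

On first sight of the structures, the forecaster reasoned that the formyl group on C4 should pull electron density out of the alkyne. From there it reasoned that C3 should be the electrophilic carbon of the alkyne. The forecaster judged O8 to be the nucleophilic end of the sulfine because of its formal negative charge. The O8-C3 contact was expected to lead and to be the shorter forming bond at the transition state. The forecaster reasoned that the propyl and methyl groups on C6 would have to bend back, and that C6-C4 should stay the longer bond. The forecaster thought those groups should raise the barrier somewhat. It thought the activated alkyne and the favourable polarity match should lower it, and that the bending of the linear alkyne would add a cost. The forecaster concluded that a balance of these should set the height of the barrier. The forecaster pictured a partly formed ring and a largely intact triple bond, and it concluded that the transition state should be central.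

Now the calculation, beginning with what the drawing itself says.

The step drawn here, read from left to right, is a 1,3-dipolar cycloaddition of a sulfine (a thiocarbonyl oxide) to an alkyne.

Partner A is `CCC/[C:6](C)=[S+:2]/[O-:8]`, which bears S2, C6 and O8, and partner B is `C[C:3]#[C:4]C=O`, which bears C3 and C4.

Two bonds form, C6-C4 and O8-C3, and they close a five-membered ring. In that ring S2 is joined to C6 and O8, while O8 is joined to C3. C6-S2 drops to a single bond, and the triple bond C4-C3 becomes a double bond. C3 keeps its methyl group, C4 keeps the formyl group, and C6 keeps its propyl and methyl groups.

What sort of path connects the two ends? The path runs in one stage, and the saddle point has a single imaginary frequency of 433i cm-1.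

How far apart are the reacting ends there? The optimised structure has C6-C4 at 2.61 Å at the transition state. The forecast of 2.35 Å for C6-C4 came out 0.26 Å too short. The oxygen end of the sulfine comes in with O8-C3 at 1.78 Å. The forecast of 2.05 Å for O8-C3 came out 0.27 Å too long. For scale, the product has C6-C4 at 1.53 Å at the product end of the path and O8-C3 at 1.34 Å.

Definition for later: by bond order is meant the Wiberg bond order in the IAO basis, by charge the IAO charge, at B3LYP-D3(BJ)/def2-SVP.

How far has each forming bond come? The bond order of C6-C4 at the transition state, 0.18, is smaller than that of O8-C3, 0.51. C6-C4 has covered 18% of the way to its product bond order at the transition state, and O8-C3 has covered 45% of the way to its product bond order. The two forming bonds have made 32% of their change in bond order on average. As for where the saddle point sits on the path, the blind forecast that the transition state would be central does not hold: the saddle point is early.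

The remaining changing bonds stand at a bond order of 1.38 for C6-S2 at the transition state, a bond order of 2.22 for C4-C3 and a bond order of 1.04 for S2-O8. The pair of forming bonds has a synchronicity of 0.58 at the transition state. Of the stretching of the two forming bonds in the imaginary mode, O8-C3 makes up 86%.

What do the frontier orbitals say? The gap from the HOMO of partner A to the LUMO of partner B at B3LYP-D3(BJ)/def2-SVP, 4.5 eV, is smaller than the gap from the HOMO of partner B to the LUMO of partner A at B3LYP-D3(BJ)/def2-SVP, 5.7 eV. Across the two partners, partner A has given up 0.19 e of charge at the transition state, and partner B has taken up 0.19 e of charge at the transition state.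

What does it cost to reach this geometry? Barriers are counted from the separated molecules; unless something else is named they are given in electronic energy, in the gas phase, at ωB97M-V/def2-TZVP//B3LYP-D3(BJ)/def2-SVP. The electronic distortion energy of partner A at B3LYP-D3(BJ)/def2-SVP in the gas phase, 13.3 kcal/mol, and that of partner B, 14.2 kcal/mol, are about the same. Against that stands an electronic interaction energy of -21.2 kcal/mol between the two distorted partners at the transition state at B3LYP-D3(BJ)/def2-SVP in the gas phase. The whole step comes to a reaction energy of -56.9 kcal/mol in electronic energy between the separate, relaxed molecules of the two sides at ωB97M-V/def2-TZVP//B3LYP-D3(BJ)/def2-SVP in the gas phase.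

Two barriers remain to note. The calculation gives a 6.2 kcal/mol barrier in electronic energy above the separated molecules at B3LYP-D3(BJ)/def2-SVP in the gas phase. Its companion figure is a 17.8 kcal/mol barrier in electronic energy above the separated molecules at ωB97M-V/def2-TZVP//B3LYP-D3(BJ)/def2-SVP in the gas phase. The blind forecast of 17.0 kcal/mol for the barrier in electronic energy above the separated molecules at ωB97M-V/def2-TZVP//B3LYP-D3(BJ)/def2-SVP in the gas phase came out 0.8 kcal/mol too low, which counts as a hit.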